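`FC(F)(F)[C:9]1=[C:3](c2ccccc2)[CH2:6][C:7](=[O:2])[CH2:5]1>>[O+:2]#[C-:7].FC(F)(F)[C:9]([C:3](c1ccccc1)=[CH2:6])=[CH2:5]`

`O=C[C:9]1=[C:3](c2ccccc2)[CH2:6][C:7](=[O:2])[CH2:5]1>>O=C[C:9]([C:3](c1ccccc1)=[CH2:6])=[CH2:5].[C-:7]#[O+:2]`

Taken from left to right as drawn, each of the two reactions is a cheletropic loss of carbon monoxide from a cyclic ketone to a diene.

One thing differs between the two structures: the group on C9, a trifluoromethyl group in the trifluoromethyl member and a formyl group in the formyl member.

Left-hand side, in both members: one molecule, a five-membered cyclic ketone. Round the ring, C7 carries the carbonyl oxygen O2, C6 and C5 are the methylene carbons on either side of it, C3 and C9 share the ring double bond, and C3 bears the phenyl group. Right-hand side: two molecules, carbon monoxide made of C7 and O2, and an open-chain diene made of the other four ring carbons, with C6 and C5 as its methylene ends.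

Gone on the right: C6-C7 and C5-C7 both break, which leaves C7 with no bond to any carbon. New on the right: C6-C3 rises to a double bond, and so does C9-C5. C3-C9 drops to a single bond, and C7-O2 rises to a triple bond.

Where the group sits: on the left it is on C9, itself an atom whose bonds change, and C9 is next to C5, one of the two carbons that lose their bond to C7. C9 is two bonds from C7, via C5. On the right the group is on C9 again, an inner carbon of the diene, double-bonded to the methylene end C5, and C7 is in the other molecule.

Both reaction energies are defined alike: the difference between the separate, relaxed molecules of the two sides, with the left-hand side subtracted; lower means further towards the negative; at 1.0 kcal/mol or less apart, two reaction energies are too close to call; neither kind of energy has structures of its own: structures and harmonic frequencies are those of B3LYP-D3(BJ)/def2-SVP; the four reaction energies are computed at B3LYP-D3(BJ)/def2-SVP for the gas phase; free energy is meant at 298.15 K, with each molecule as an ideal gas at 1 atm; both reactions split one molecule into two; the entropy gained with the new free motion enters only the free energy, with a minus sign.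

Taken in electronic energy, the reaction energy is 32.4 kcal/mol in the trifluoromethyl member's case and 33.9 kcal/mol in the formyl member's, so that the trifluoromethyl member lies 1.5 kcal/mol lower.

In free energy, 17.8 kcal/mol is computed as the reaction energy of the trifluoromethyl member, 19.2 kcal/mol as that of the formyl member: a difference of 1.4 kcal/mol, and the trifluoromethyl member lies lower.

Subtracting the trifluoromethyl member's reaction energy from the formyl member's gives the energy of a formal exchange: the formyl member's reaction forwards, the trifluoromethyl member's backwards.

The shifts from electronic energy to free energy are -14.6 kcal/mol (the trifluoromethyl member) and -14.7 kcal/mol (the formyl member); the difference was +1.5 kcal/mol and becomes +1.4 kcal/mol: a change of 0.1 kcal/mol.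

For 320 counted pairs from 264 reactions of the class, a pair's difference changes by a median of 0.3 kcal/mol, against 14.8 kcal/mol for a reaction energy alone, both as sizes; in eight pairs out of ten the change is 0.7 kcal/mol or less; a lower member can be named in electronic energy in 192 pairs: in free energy the same member is lower in 163, the other in none, and the call is too close in 29; the pairs counted for the class include this pair.

For one more pair from the class, no correction is applied: the difference in electronic energy is taken over in free energy, and eight times out of ten that misses by 0.7 kcal/mol or less; in 163 of the 192 ranked pairs the lower member stays the same; a difference changes by 0.3 kcal/mol in the median, a reaction energy on its own shifts by 14.8 kcal/mol: at least twice as much; agreement between the two settings is counted; the accuracy of the harmonic treatment is a separate matter.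

For this pair the rule is off by 0.1 kcal/mol, a miss within the 0.7 kcal/mol that covers eight pairs in ten; in electronic energy as in free energy, the lower reaction energy belongs to the trifluoromethyl member.

How often such an estimate holds was counted on some computed cases of the class; for further cases it may hold less often.

With the geometries unchanged, a better level, ωB97M-V/def2-TZVP, gives electronic reaction energies of +25.9 kcal/mol for the trifluoromethyl member and +28.0 kcal/mol for the formyl member.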